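Start with the four-membered ring of `C[N:4]1[CH2:8][C@@:6](C)(c2ccco2)[C:2]1=O`. N4 carries a methyl group and is bonded to both C2 and C8. C2 is the carbonyl carbon: it bears the oxygen and is bonded to C6. C6 has no hydrogen; it carries a methyl group and a furan ring, attached through the ring carbon next to the furan oxygen. C8 is a methylene group, lying between N4 and C6.

What becomes of these four ring atoms? The step as drawn is `C[N:4]1[CH2:8][C@@:6](C)(c2ccco2)[C:2]1=O>>C[N:4]=[C:2]=O.C[C:6](c1ccco1)=[CH2:8]`. As drawn, from left to right, this step is a [2+2] cycloreversion of a beta-lactam to an alkene and an isocyanate. C6-C2 breaks, and so does C8-N4. C6-C8 rises to a double bond, and N4-C2 rises to a double bond. The methyl group and the furan ring stay on C6, and C8 is the methylene end of the alkene `C=C(C)c1ccco1`. N4 keeps its methyl group and C2 keeps its oxygen in the isocyanate `CN=C=O`.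

Where do the structures of the calculation come from? The saddle point and the minima on both sides were optimised at B3LYP-D3(BJ)/def2-SVP, and every other level in this text is a single point on those geometries. Three questions are open. How high is the saddle point above the lactam? What does the step cost from end to end? How far does each number differ from level to level?

The setting, unless another is named: electronic energy, B3LYP-D3(BJ)/def2-SVP, the gas phase, with a barrier measured from the reactant at its lowest located minimum. The lactam meets a barrier that comes to 55.8 kcal/mol above the reactant at its lowest located minimum, in electronic energy at B3LYP-D3(BJ)/def2-SVP in the gas phase. For the step from end to end, the calculation has a 13.4 kcal/mol reaction energy between the separate, relaxed molecules of the two sides, in electronic energy at B3LYP-D3(BJ)/def2-SVP in the gas phase.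

What does B3LYP/def2-SVP make of this saddle point? It assigns the step a barrier that comes to 56.2 kcal/mol above the reactant at its lowest located minimum, in electronic energy at B3LYP/def2-SVP//B3LYP-D3(BJ)/def2-SVP in the gas phase. The two ends of the step stand apart by a 7.5 kcal/mol reaction energy between the separate, relaxed molecules of the two sides, in electronic energy at B3LYP/def2-SVP//B3LYP-D3(BJ)/def2-SVP in the gas phase. Set against B3LYP-D3(BJ)/def2-SVP, B3LYP/def2-SVP//B3LYP-D3(BJ)/def2-SVP moves the barrier, counted from the reactant at its lowest located minimum, by 0.4 kcal/mol: the two values count as about the same; both barriers are in electronic energy in the gas phase.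

The next question concerns a change of basis set, with B3LYP/6-31G(d). Here the step has a barrier that comes to 54.4 kcal/mol above the reactant at its lowest located minimum, in electronic energy at B3LYP/6-31G(d)//B3LYP-D3(BJ)/def2-SVP in the gas phase. From end to end comes a 7.8 kcal/mol reaction energy between the separate, relaxed molecules of the two sides, in electronic energy at B3LYP/6-31G(d)//B3LYP-D3(BJ)/def2-SVP in the gas phase. Set against B3LYP-D3(BJ)/def2-SVP, B3LYP/6-31G(d)//B3LYP-D3(BJ)/def2-SVP lowers the barrier, counted from the reactant at its lowest located minimum, by 1.4 kcal/mol; both barriers are in electronic energy in the gas phase.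

Now a change of functional on that basis set: what does M06-2X/6-31G(d) give? The saddle point stands at a barrier that comes to 60.9 kcal/mol above the reactant at its lowest located minimum, in electronic energy at M06-2X/6-31G(d)//B3LYP-D3(BJ)/def2-SVP in the gas phase. The step from end to end has a 17.1 kcal/mol reaction energy between the separate, relaxed molecules of the two sides, in electronic energy at M06-2X/6-31G(d)//B3LYP-D3(BJ)/def2-SVP in the gas phase. Set against B3LYP-D3(BJ)/def2-SVP, M06-2X/6-31G(d)//B3LYP-D3(BJ)/def2-SVP raises the barrier, counted from the reactant at its lowest located minimum, by 5.1 kcal/mol; both barriers are in electronic energy in the gas phase.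

One level remains, and it uses the basis set of the optimisation: ωB97X-D/def2-SVP. The lactam meets a barrier that comes to 65.8 kcal/mol above the reactant at its lowest located minimum, in electronic energy at ωB97X-D/def2-SVP//B3LYP-D3(BJ)/def2-SVP in the gas phase. The two ends of the step are separated by a 20.5 kcal/mol reaction energy between the separate, relaxed molecules of the two sides, in electronic energy at ωB97X-D/def2-SVP//B3LYP-D3(BJ)/def2-SVP in the gas phase. Set against B3LYP-D3(BJ)/def2-SVP, ωB97X-D/def2-SVP//B3LYP-D3(BJ)/def2-SVP raises the barrier, counted from the reactant at its lowest located minimum, by 10.0 kcal/mol; both barriers are in electronic energy in the gas phase.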